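In `CCC(=O)[N-:9][N+:5](C)=[CH2:4].FC(F)(F)[C:7]#[CH:1]>>CCC(=O)[N:9]1[N:5](C)[CH2:4][CH:1]=[C:7]1C(F)(F)F` the bonds to be made are C4-C1 and N9-C7, and what has to give way is multiple bonding: C4-N5 drops to a single bond and C1-C7 drops to a double bond. As drawn, from left to right, this step is a 1,3-dipolar cycloaddition of an azomethine imine to an alkyne. The azomethine imine, `[CH2:4]=[N+:5](C)[N-:9]C(=O)CC`, offers the open chain C4, N5, N9. C4 is a methylene end, double-bonded to N5. N5 carries a methyl group and the formal positive charge. N9, singly bonded to N5, carries the formal negative charge and a propanoyl group, attached through its carbonyl carbon. The alkyne, `[CH:1]#[C:7]C(F)(F)F`, has two different ends: C1 bears one hydrogen and C7 bears the trifluoromethyl group. C4 joins the hydrogen-bearing end, C1, and N9 joins the end with the trifluoromethyl group, C7. New in the product, `CCC(=O)[N:9]1[C:7](C(F)(F)F)=[CH:1][CH2:4][N:5]1C`, is a five-membered ring of N9, N5, C4, C1 and C7, with both formal charges gone; N9 now bears three bonds to carbon and nitrogen neighbours, and C4 is a ring methylene.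

The two barriers are taken from the separated molecules; one level serves throughout, B3LYP-D3(BJ)/def2-SVP in the gas phase, for geometries and harmonic frequencies too; in this class two molecules meet at the saddle point. No vibration is ever at rest; what all of them keep at absolute zero is the zero-point energy, and its change enters the barrier. This step's barrier is 4.0 kcal/mol in electronic energy and 5.0 kcal/mol with zero-point energy: a correction of +1.0 kcal/mol. A median correction of +1.0 kcal/mol comes from 392 counted steps of the class; the range +0.7 kcal/mol to +1.4 kcal/mol covers four of five; the step told here lies inside that range. Once 1.0 kcal/mol was added, the electronic barrier came within the margin, 0.4 kcal/mol, of the barrier with zero-point energy in at least four of five counted steps; estimate a further step likewise. Applied here the rule yields 5.0 kcal/mol, the calculation 5.0 kcal/mol; that leaves 0.0 kcal/mol, which is inside the margin.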